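The forecaster could see the structures and the list of bonds that change, and it could see nothing of the calculation. The drawing shows `[C-:1]#[N+:6][c:5]1cccc(C=O)c1` on one side and `[N:6]#[C:1][c:5]1cccc(C=O)c1` on the other: a benzene ring with an aldehyde group, whose ring atom C5 is bonded to N6, and N6 is triple-bonded to the terminal carbon C1. C5-C1 forms and C5-N6 breaks. Energies, distances and bond orders lay out of its sight.

As drawn, from left to right, this step is a rearrangement of an isocyanide to a nitrile.

What can be reasoned from so little? The forecaster pictured C5 bridging N6 and C1. The forecaster reasoned that this arrangement would cost a good deal of energy because C5 would have to detach partly from N6 before the new bond was well developed. The forecaster judged that the aldehyde group would hardly change the barrier. At the saddle point C5-N6 should be stretched beyond a normal single bond. The forming C5-C1 should still be long since it would have to reach across the triple bond. The forecaster reasoned that the product should be considerably more stable than the reactant. The transition state should therefore be shifted toward the reactant side. The forecaster concluded that it would be early.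

A sceptic asks first whether a single saddle really separates the two minima. The path runs in one stage, through a saddle point with a single imaginary frequency of 397i cm-1. What does that motion stretch? C5-N6 makes up 79% of the stretching of the two forming and breaking bonds in the imaginary mode, and C5-C1 makes up 21% of the stretching of the two forming and breaking bonds in the imaginary mode.

How stretched is the breaking bond? A length needs its starting value beside it, and the calculation begins from a C5-N6 distance of 1.38 Å at the reactant end of the path. The optimised saddle has a C5-N6 distance of 1.78 Å at the transition state. The forecast of 1.80 Å for C5-N6 was 0.02 Å too long, which counts as a hit.

And the bond being made? The same structure shows a C5-C1 distance of 1.64 Å. The forecast of 1.92 Å for C5-C1 was 0.28 Å too long. Its end point is a C5-C1 distance of 1.44 Å at the product end of the path.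

Distances alone leave open how far the bonding has gone, so bond orders have to be consulted. By bond order is meant the Wiberg bond order in the IAO basis, by charge the IAO charge, at B3LYP-D3(BJ)/def2-SVP. The saddle point carries a bond order of 0.68 for C5-C1 at the transition state and a bond order of 0.45 for C5-N6. C5-C1 stands at 62% of its change in bond order. C5-N6 stands at 59% of its change in bond order. On average the two forming and breaking bonds stand at 60% of their change in bond order. The two bonds are assigned a synchronicity of 0.97 at the transition state. As to the position of the saddle on the path, the blind forecast that the transition state would be early does not hold: the transition state is late.

Does charge shift on the way up? The three reacting atoms start with 0.09 e on C5 at the reactant end of the path, -0.11 e on N6 and -0.06 e on C1. Against these stand 0.10 e on C5 at the transition state, -0.17 e on N6 and -0.06 e on C1.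

That leaves the energies, and a convention has to come before any of them. Energies are given in electronic energy at ωB97M-V/def2-TZVP//B3LYP-D3(BJ)/def2-SVP in the gas phase, unless something else is named, and a barrier is counted from the minimum at the reactant end of the path. The step as a whole comes to a reaction energy in electronic energy between the minima at the two ends of the path at ωB97M-V/def2-TZVP//B3LYP-D3(BJ)/def2-SVP in the gas phase that comes to -19.6 kcal/mol.

Does a surrounding medium move the height of the climb? Going from the gas phase to the SMD (solvation model based on density) continuum model of acetonitrile at B3LYP-D3(BJ)/def2-SVP, in electronic energy, moves the barrier, counted from the reactant at its lowest located minimum, by 0.3 kcal/mol, which counts as about the same. Going from the gas phase to the SMD (solvation model based on density) continuum model of toluene at B3LYP-D3(BJ)/def2-SVP, in electronic energy, moves the barrier, counted from the reactant at its lowest located minimum, by 0.2 kcal/mol, which counts as about the same.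

How much hangs on the choice of method? Keeping the structures of the saddle point and of the minima on both sides as B3LYP-D3(BJ)/def2-SVP gave them, the barrier in electronic energy above the minimum at the reactant end of the path in the gas phase is 42.2 kcal/mol at B3LYP-D3(BJ)/def2-SVP, 39.4 kcal/mol at B3LYP-D3(BJ)/def2-TZVP, 38.4 kcal/mol at M06-2X/6-31G(d), 38.4 kcal/mol at ωB97X-D/6-311+G(d,p) and 37.1 kcal/mol at ωB97M-V/def2-TZVP. The blind forecast of 38.0 kcal/mol for the barrier in electronic energy above the minimum at the reactant end of the path at ωB97M-V/def2-TZVP//B3LYP-D3(BJ)/def2-SVP in the gas phase was 0.9 kcal/mol too high, which counts as a hit.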